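How high is the barrier of this step, and how far does the number differ from one level of theory to the next?

Let's begin with the ring of atoms in which the bonds change, and with the reaction as drawn: `COc1cccc([C:1]#[N+:8][O-:2])c1.N#C[C:4]#[C:6]C#N>>COc1cccc(-[c:1]2[n:8][o:2][c:6](C#N)[c:4]2C#N)c1`. At the saddle point, the reacting atoms C1, N8, O2, C6 and C4 form a ring of five atoms. Now read the left side. C1 carries a benzene ring with a methoxy group and is triple-bonded to N8. N8 bears a positive formal charge and is bonded to O2, which bears a negative one. In the partner, C4 and C6 are joined by a triple bond, and each carries a cyano group. Two bonds must form: C1-C4 and O2-C6.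

The step drawn here, read from left to right, is a 1,3-dipolar cycloaddition of a nitrile oxide to an alkyne.

The saddle point and the minima on both sides were optimised at B3LYP-D3(BJ)/def2-SVP, and every other level here is a single point on those structures. Two questions are open. How high does the saddle point stand above the two separate molecules, and where does the product lie relative to them? What does each of the other levels give for these two numbers?

Unless the sentence names something else, read every energy as electronic energy at B3LYP-D3(BJ)/def2-SVP in the gas phase and every barrier as measured from the separated molecules. For the geometry's own level, the calculation gives a 6.3 kcal/mol barrier above the separated molecules, in electronic energy at B3LYP-D3(BJ)/def2-SVP in the gas phase. Beside it stands a -74.9 kcal/mol reaction energy between the separate, relaxed molecules of the two sides, in electronic energy at B3LYP-D3(BJ)/def2-SVP in the gas phase.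

Next comes B3LYP/def2-SVP, the same basis set with no dispersion term. This single point yields a 14.1 kcal/mol barrier above the separated molecules, in electronic energy at B3LYP/def2-SVP//B3LYP-D3(BJ)/def2-SVP in the gas phase. Its companion is a -67.1 kcal/mol reaction energy between the separate, relaxed molecules of the two sides, in electronic energy at B3LYP/def2-SVP//B3LYP-D3(BJ)/def2-SVP in the gas phase. At B3LYP-D3(BJ)/def2-SVP, in electronic energy, the D3(BJ) dispersion term lowers the barrier, counted from the separated molecules, by 7.8 kcal/mol.

Now the basis set changes, with B3LYP/6-31G(d). Here we find a 12.2 kcal/mol barrier above the separated molecules, in electronic energy at B3LYP/6-31G(d)//B3LYP-D3(BJ)/def2-SVP in the gas phase. The two sides are separated by a -70.8 kcal/mol reaction energy between the separate, relaxed molecules of the two sides, in electronic energy at B3LYP/6-31G(d)//B3LYP-D3(BJ)/def2-SVP in the gas phase. Going from B3LYP-D3(BJ)/def2-SVP to B3LYP/6-31G(d)//B3LYP-D3(BJ)/def2-SVP, in electronic energy in the gas phase, raises the barrier, counted from the separated molecules, by 5.9 kcal/mol.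

The next functional appears with two basis sets, beginning with M06-2X/6-31G(d). That single point has a 9.0 kcal/mol barrier above the separated molecules, in electronic energy at M06-2X/6-31G(d)//B3LYP-D3(BJ)/def2-SVP in the gas phase. With it comes a -84.1 kcal/mol reaction energy between the separate, relaxed molecules of the two sides, in electronic energy at M06-2X/6-31G(d)//B3LYP-D3(BJ)/def2-SVP in the gas phase. Going from B3LYP-D3(BJ)/def2-SVP to M06-2X/6-31G(d)//B3LYP-D3(BJ)/def2-SVP, in electronic energy in the gas phase, raises the barrier, counted from the separated molecules, by 2.7 kcal/mol.

Then take M06-2X/6-311+G(d,p). The barrier entry is now an 11.2 kcal/mol barrier above the separated molecules, in electronic energy at M06-2X/6-311+G(d,p)//B3LYP-D3(BJ)/def2-SVP in the gas phase. For the two sides, we have a -77.9 kcal/mol reaction energy between the separate, relaxed molecules of the two sides, in electronic energy at M06-2X/6-311+G(d,p)//B3LYP-D3(BJ)/def2-SVP in the gas phase. Going from B3LYP-D3(BJ)/def2-SVP to M06-2X/6-311+G(d,p)//B3LYP-D3(BJ)/def2-SVP, in electronic energy in the gas phase, raises the barrier, counted from the separated molecules, by 4.9 kcal/mol.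

One functional remains, ωB97X-D/6-311+G(d,p). Its single point yields an 11.0 kcal/mol barrier above the separated molecules, in electronic energy at ωB97X-D/6-311+G(d,p)//B3LYP-D3(BJ)/def2-SVP in the gas phase. Alongside stands a -78.5 kcal/mol reaction energy between the separate, relaxed molecules of the two sides, in electronic energy at ωB97X-D/6-311+G(d,p)//B3LYP-D3(BJ)/def2-SVP in the gas phase. Going from B3LYP-D3(BJ)/def2-SVP to ωB97X-D/6-311+G(d,p)//B3LYP-D3(BJ)/def2-SVP, in electronic energy in the gas phase, raises the barrier, counted from the separated molecules, by 4.7 kcal/mol.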